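I begin with the groups on the reacting atoms in `[C@H]1([C@@H](CNC(C[CH:3]N)=O)O[C@@H](n2c3c(nc2)c(ncn3)N)[C@@H]1O)O.O=C([CH:6]=[CH2:2])OC>>[C@@H]1([C@H](O)[C@H](O)[C@H](O1)CNC(C[C@H:3](N)[CH2:2][CH:6]C(=O)OC)=O)n1cnc2c1ncnc2N`. C3 bears an amino group and one hydrogen. Its other neighbour is a methylene next to the amide carbonyl. C2 is the methylene end of the methyl acrylate. C6 carries the ester group. Which bonds change? C3-C2 forms. C2-C6 drops to a single bond. In the product the radical centre is C6, next to the ester group. The drawing shows an addition of a carbon radical to an alkene that bears an acceptor group.

The forecaster reasoned that the amino group made C3 strongly nucleophilic. It reasoned that the methyl acrylate would be a good polar match. The forecaster expected a clearly exothermic step, and that should mean an early transition state with a long forming bond. The electronic barrier alone should be small. The forecaster reasoned that weak contacts between the partners in the gas phase would have to loosen in part at the saddle point. It expected that tying the partners together would cost free energy as well.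

Now the transition state. I find a C3-C2 length of 2.52 Å at the transition state and C2-C6 measuring 1.34 Å in the transition structure. The guess of 2.31 Å for C3-C2 was 0.21 Å too short. For C2-C6 I set beside this C2-C6 measuring 1.32 Å in the path's first minimum and C2-C6 measuring 1.48 Å at the product end. The new bond in the product shows a C3-C2 distance of 1.55 Å at the path's end.

How high does the barrier lie? I need the terms for that. Energies are gas-phase free energy (low modes after Grimme, 298 K, 1 atm), measured from the partners' complex. The origin of both geometries and energies is OrbMol v2 (a neural network potential). The calculation yields a barrier that comes to 4.8 kcal/mol. The blind guess of 9.0 kcal/mol for the barrier proved 4.2 kcal/mol too high. One question remains: where does the step come out? I note a reaction energy that comes to -15.3 kcal/mol from start to end of the path. The barrier starts from one conformer and arrangement of the partners, and a lower one is not ruled out. The potential imitates ωB97M-V/def2-TZVPD.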